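`[CoH:4]<-1(<-[P:3](C)(C)C)(<-[C-]#[O+])(<-[CH2:2]=[CH:5]1CSc1nncc2cnc(n21)-c1ccccc1)<-[C-:6]#[O+]>>[Co:4](<-[P:3](C)(C)C)([C@H:5]([CH3:2])CSc1nncc2cnc(n21)-c1ccccc1)(<-[C-:6]#[O+])<-[C-]#[O+]`

C2-H4 forms while Co4-H4 and Co4-C2 turn into an agostic contact. What happens here is a hydride shift from cobalt to the end carbon of a bound alkene. The alkene carbon C5 carries a thioether arm that ends in a fused heteroaromatic ring system with a phenyl group. At the start Co4 holds trimethylphosphine and two carbon monoxide ligands, and H4 and the side-on alkene C2-C5 sit alongside them. Energies and structures were produced by a neural network potential, OrbMol v2; OrbMol v2 imitates ωB97M-V/def2-TZVPD, and a small network trained at that level on like steps corrected energies and geometries alike. The alkene starts lined up with the bond from Co4 to H4. At the start P3 stands opposite H4 on Co4, and at the end it still stands opposite H4.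

The forecaster had the drawing, the kind of step, the method and a note on the starting form, and no number. The forecaster reasoned that the saturated, neutral cobalt centre would become a coordinatively unsaturated alkyl, with the electron count opposing the step, while trading a metal-hydrogen bond and a side-on alkene hold for a carbon-hydrogen bond and a metal-carbon bond favoured it. It judged that the two carbonyls kept the metal fairly electron-poor and weakened back-donation into the alkene, leaving the alkene open to attack. It reasoned that the strongly donating trimethylphosphine made the hydride more mobile and more hydridic, and that the alkene needed little reorganisation, and on these grounds it expected a modest barrier. It judged that the branched outcome, a crowded secondary alkyl with cobalt on the substituted carbon C5 beside the bulky arm, cost some stability, and that an agostic contact from the new methyl group and weak contact from the flexible arm might win a little back, leaving the step only slightly downhill. With the energetics near balance, the forecaster expected a fairly central but still hydride-like saddle point, with H4 held near cobalt, Co4-H4 stretched only modestly and C2-H4 still long.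

Counting starts at the first minimum, with gas-phase electronic energy. The step passes over a 1.5 kcal/mol barrier. The barrier belongs to one initial conformer. For the barrier the guess was 9.0 kcal/mol, 7.5 kcal/mol too high. The end lies 2.9 kcal/mol below the start, and the guess of -3.0 kcal/mol for end minus start ended up 0.1 kcal/mol too low. One barrier of the step, forward or back, lies near the error of the method. Zero-point energy is not part of the electronic energies, while a hydrogen moves in this step. C2-H4 is 1.64 Å at the transition state and 1.21 Å in the product form; the forecast of 1.70 Å for C2-H4 at the transition state ended up 0.06 Å too long. At the transition state Co4-H4 measures 1.49 Å; it is 1.47 Å in the reactant form and 1.65 Å in the product form; the guess for Co4-H4 at the saddle point, 1.52 Å, was 0.03 Å too long. At the saddle point Co4-C2 reads 2.10 Å; it is 2.18 Å in the reactant form and 2.14 Å in the product form. The drawing omits it, but at the end H4 and C2 are still held by Co4, an agostic contact. In the reactant form C5-C2 is 1.36 Å, at the saddle point 1.40 Å, in the product form 1.48 Å. Co4-C5 is 2.08 Å in the transition structure and 1.97 Å in the product form. Co4-C6 stands at 1.78 Å at the saddle point, against 1.75 Å in the reactant form and 1.81 Å in the product form. At the saddle point Co4-P3 stands at 2.20 Å; it is 2.21 Å in the reactant form and 2.16 Å in the product form. The complex was treated as a singlet throughout. Forms with the ligands rearranged were not computed. No other reactive group of the molecule was examined. The drawing fixed which carbon ends on cobalt, and the calculation did not choose it.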